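Take the bonds that have to be made and broken, and read them straight off the reaction as drawn: `C1CC1/[CH:1]=[CH:3]/[CH:6]=[CH2:5].COC(=O)C[CH:8]=[O:2]>>COC(=O)C[C@@H:8]1[CH2:5][CH:6]=[CH:3][C@H:1](C2CC2)[O:2]1`. You make two new bonds here: C5-C8 forms and C1-O2 forms. Does anything break outright? Nothing is drawn that way. Look at the double bonds instead. C8-O2 drops to a single bond. C5-C6 drops to a single bond. C3-C1 drops to a single bond. C6-C3 rises to a double bond.

The step drawn here, read from left to right, is a hetero-Diels-Alder reaction of a diene with a heterodienophile.

Now walk round the drawn product. You pass O2, C1, C3, C6, C5 and C8 and come back to O2, so you have a six-membered ring. The three-membered ring stays on C1, and the side chain with the ester group stays on C8.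

Where do the structures come from? The saddle point and the minima on both sides were optimised at B3LYP-D3(BJ)/def2-SVP, and each other level you meet today is a single point on those structures. At the saddle point the reacting atoms form a ring of six atoms, and the arrangement is endo.

The drawing leaves two things open. How high is the barrier? And how far does that number differ from one level to the next on the same structures? The level is B3LYP-D3(BJ)/def2-SVP in the gas phase, the energies are given in electronic energy and a barrier is counted from the separated molecules, unless something else is named.

Begin at home, with the level of the geometry itself. There the calculation gives a 14.0 kcal/mol barrier at B3LYP-D3(BJ)/def2-SVP in the gas phase, in electronic energy, above the separated molecules. For the step from end to end you have a reaction energy of -27.5 kcal/mol at B3LYP-D3(BJ)/def2-SVP in the gas phase, in electronic energy, between the separate, relaxed molecules of the two sides.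

Which level comes next? Take the one that changes only the basis set. This single point comes to a 13.3 kcal/mol barrier at B3LYP-D3(BJ)/6-31G(d)//B3LYP-D3(BJ)/def2-SVP in the gas phase, in electronic energy, above the separated molecules. The step from end to end now stands at a reaction energy of -27.4 kcal/mol at B3LYP-D3(BJ)/6-31G(d)//B3LYP-D3(BJ)/def2-SVP in the gas phase, in electronic energy, between the separate, relaxed molecules of the two sides. Set against B3LYP-D3(BJ)/def2-SVP, B3LYP-D3(BJ)/6-31G(d)//B3LYP-D3(BJ)/def2-SVP moves the barrier, counted from the separated molecules, by 0.7 kcal/mol: the two values count as about the same; both barriers are in electronic energy in the gas phase.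

Now hold that basis set and swap the functional. What do you get? You get a 16.3 kcal/mol barrier at M06-2X/6-31G(d)//B3LYP-D3(BJ)/def2-SVP in the gas phase, in electronic energy, above the separated molecules. The same single points yield a reaction energy of -34.9 kcal/mol at M06-2X/6-31G(d)//B3LYP-D3(BJ)/def2-SVP in the gas phase, in electronic energy, between the separate, relaxed molecules of the two sides. Set against B3LYP-D3(BJ)/def2-SVP, M06-2X/6-31G(d)//B3LYP-D3(BJ)/def2-SVP raises the barrier, counted from the separated molecules, by 2.3 kcal/mol; both barriers are in electronic energy in the gas phase.

Next, change functional and basis set at once. Here the calculation arrives at a 15.1 kcal/mol barrier at PBE0-D3(BJ)/def2-TZVP//B3LYP-D3(BJ)/def2-SVP in the gas phase, in electronic energy, above the separated molecules. For the two ends of the step you find a reaction energy of -30.6 kcal/mol at PBE0-D3(BJ)/def2-TZVP//B3LYP-D3(BJ)/def2-SVP in the gas phase, in electronic energy, between the separate, relaxed molecules of the two sides. Set against B3LYP-D3(BJ)/def2-SVP, PBE0-D3(BJ)/def2-TZVP//B3LYP-D3(BJ)/def2-SVP raises the barrier, counted from the separated molecules, by 1.1 kcal/mol; both barriers are in electronic energy in the gas phase.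

One level remains, again with its own functional and its own basis set. What does it say of the saddle point? It places the step at a 19.1 kcal/mol barrier at ωB97X-D/6-311+G(d,p)//B3LYP-D3(BJ)/def2-SVP in the gas phase, in electronic energy, above the separated molecules. For the two ends you have a reaction energy of -28.3 kcal/mol at ωB97X-D/6-311+G(d,p)//B3LYP-D3(BJ)/def2-SVP in the gas phase, in electronic energy, between the separate, relaxed molecules of the two sides. Set against B3LYP-D3(BJ)/def2-SVP, ωB97X-D/6-311+G(d,p)//B3LYP-D3(BJ)/def2-SVP raises the barrier, counted from the separated molecules, by 5.1 kcal/mol; both barriers are in electronic energy in the gas phase.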